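How high is the barrier of the step `COc1ccc([C@@H]2N[C@@H](CO)[C@H](O)[C@H]2O)[c:3]c1OC[CH:2]=[CH2:9]>>COc1ccc([C@@H]2N[C@@H](CO)[C@H](O)[C@H]2O)[c:3]2c1OC[CH:2][CH2:9]2`, and how long is the forming bond at its transition state?

C3 is an aryl carbon with an unpaired electron and no hydrogen. One neighbouring ring carbon bears the allyloxy oxygen, and the other bears a saturated ring. That saturated ring has five members, one of them nitrogen, and carries two hydroxy groups and a hydroxymethyl group. A methoxy group stands next to the allyloxy oxygen. At the far end of the allyl chain, C9 is the terminal methylene carbon, double-bonded to C2. One bond forms, C9-C3, and C9-C2 turns into a single bond. In the product, C2 carries the unpaired electron. In kind, the step is a closure of a six-membered ring by an aryl radical on an allyl group.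

The forecaster reasoned that an aryl radical is very reactive. It expected the new carbon-carbon bond to release much energy, so the transition state should be early and the intrinsic barrier low. The forecaster judged that the short tether would add some cost. It expected the frozen rotations of the allyl chain to add a further free-energy cost. The neighbouring ring should hinder the attack only slightly, and the methoxy group should have little influence. The forecaster reasoned that an early transition state should leave the forming bond long, and that the ring constraint should tighten it slightly.

The forming bond comes out with C9-C3 measuring 2.32 Å at the saddle. The forecast of 2.30 Å for C9-C3 came out 0.02 Å too short. On the alkene side, the computation returns C9-C2 at 1.32 Å at the start of the path, C9-C2 at 1.34 Å at the transition state and C9-C2 at 1.48 Å at the path's end. The new ring bond shows C9-C3 of length 1.51 Å at the product end.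

What remains is the height. Values are gas-phase free energy (Grimme's treatment of low modes, 298 K, 1 atm), counted from the starting minimum. The geometries and energies rest on OrbMol v2 (a neural network potential). The ring closure has a barrier that comes to 7.5 kcal/mol. The blind guess of 8.0 kcal/mol for the barrier proved 0.5 kcal/mol too high. For the whole step, the computation shows a -37.0 kcal/mol reaction energy from start to end of the path. One initial conformer lies behind the barrier. The potential stands in for ωB97M-V with def2-TZVPD.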